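`C[Se@:5]([CH2:1][C:7](c1ccoc1)=[CH2:8])=[O:2]`

At the saddle point of this step, the ring of atoms in which the bonds change has five members, C1, Se5, O2, C8 and C7, and they belong to the reaction `C[Se@:5]([CH2:1][C:7](c1ccoc1)=[CH2:8])=[O:2]>>C[Se:5][O:2][CH2:8][C:7](c1ccoc1)=[CH2:1]`. As drawn, from left to right, this step is a [2,3]-sigmatropic rearrangement of an allylic sulfoxide or selenoxide (the Mislow-Evans type).

The reactant is a neutral molecule with selenium attached to one end of an allyl unit. Se5 carries a methyl group, the oxygen O2, drawn with a double bond, and the methylene carbon C1, and the selenium centre is drawn with a defined configuration. C1 is singly bonded to C7. C7 has a double bond to the terminal methylene carbon C8 and also carries a furan ring, joined through a ring carbon that is one atom removed from the ring oxygen. C7 bears no hydrogen, whereas C1 and C8 each bear two. Reactant and product are isomers.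

Between the two drawn structures, one bond forms and one breaks: C8-O2 is the new bond, and C1-Se5 breaks. C7-C1 rises to a double bond, C8-C7 drops to a single bond, and Se5-O2 drops to a single bond. The methyl group on Se5 and the furan ring on C7 stand outside the bonds that change.

In the product, O2 links Se5 to C8. Selenium bears the methyl group and O2, and it is drawn with no configuration. C8 is a methylene carbon bearing oxygen, and C1 is the terminal methylene carbon of the new double bond.

Counted from the reactant at its lowest located minimum; in this class one molecule passes through the saddle point; all at B3LYP-D3(BJ)/def2-SVP in the gas phase, the geometries and harmonic frequencies too. The energy that vibrations keep at absolute zero, the zero-point energy, differs between starting point and saddle point: that difference is added. A correction of -0.6 kcal/mol leads from 9.3 kcal/mol in electronic energy to 8.7 kcal/mol with zero-point energy. Over 114 counted reactions of the class: a median of -0.7 kcal/mol, -1.0 kcal/mol to -0.5 kcal/mol for four in five. Among these reactions a correction of -0.7 kcal/mol brought the electronic barrier to the one with zero-point energy, within a margin of 0.3 kcal/mol, in at least four cases in five. 9.3 kcal/mol less 0.7 kcal/mol leaves 8.6 kcal/mol; computed: 8.7 kcal/mol; the gap, 0.1 kcal/mol, lies inside the margin. On the same geometries the more reliable ωB97M-V/def2-TZVP gives this step an electronic barrier of 17.1 kcal/mol.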